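The first thought on seeing the structures goes to the change as drawn: `[CH:1]#[N+:8][NH-:3].COC(=O)c1ccc([C:4]#[CH:7])cc1>>COC(=O)c1ccc(-[c:4]2[nH:3][n:8][cH:1][cH:7]2)cc1`. As drawn, from left to right, this step is a 1,3-dipolar cycloaddition of a nitrile imine to an alkyne. Partner A is `[CH:1]#[N+:8][NH-:3]`, which bears C1, N3 and N8, and partner B is `[CH:7]#[C:4]c1ccc(C(=O)OC)cc1`, which bears C4 and C7. The drawing asks for two new bonds, C1-C7 and N3-C4, and they close a five-membered ring of C1, N8, N3, C4 and C7.

The forecaster reasoned that two strong sigma bonds would replace two pi bonds. It concluded that the step should be strongly exothermic and that the transition state should sit early, with both new bonds still long. For the lengths, the forecaster reasoned that C1 would be the more electrophilic end of the dipole, and it mistook C7 for the more nucleophilic end of the triple bond, though the electron-withdrawing aryl group on C4 makes C7 the electrophilic end. It expected the C1-C7 contact to be the tighter one. The forecaster thought that C4 would be harder to reach beside its aryl ring, and that N3-C4 would stay the longer contact. The ester group should pull electron density from the alkyne through the aryl ring, the forecaster argued. It expected this to improve the match with the unsubstituted nitrile imine. The forecaster also reasoned that parent nitrile imines were very reactive dipoles, and it inferred its barrier from that reactivity and that match.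

The optimised transition state has a single imaginary frequency of 397i cm-1, and along the path the bonds change in one stage. Its geometry places C1-C7 at 2.29 Å at the transition state. The forecast of 2.20 Å for C1-C7 came out 0.09 Å too short, which counts as a hit. The other forming bond stands with N3-C4 at 2.52 Å. The forecast of 2.45 Å for N3-C4 came out 0.07 Å too short, which counts as a hit. Once the ring has closed, the product end of the path has C1-C7 at 1.41 Å at the product end of the path and N3-C4 at 1.37 Å.

How far have the bonds come at the saddle point? By bond order is meant the Wiberg bond order in the IAO basis, by charge the IAO charge, at B3LYP-D3(BJ)/def2-SVP. The two forming bonds show a C1-C7 bond order of 0.25 at the transition state and an N3-C4 bond order of 0.16. Inside the partners the same structure has an N8-N3 bond order of 1.51, a C1-N8 bond order of 2.13 and a C7-C4 bond order of 2.58. In terms of progress, C1-C7 stands at 18% of its change in bond order, and N3-C4 stands at 12% of its change in bond order. On average the two forming bonds stand at 15% of their change in bond order. The blind forecast that the transition state would be early holds: this is an early transition state. Between the partners, partner A has given up 0.07 e of charge at the transition state, and partner B has taken up 0.07 e of charge at the transition state.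

The energies come next, and the level is ωB97M-V/def2-TZVP//B3LYP-D3(BJ)/def2-SVP in the gas phase, the energies are given in enthalpy and a barrier is counted from the complex of the two partners, unless something else is named. The step as a whole carries a -103.4 kcal/mol reaction energy between the minima at the two ends of the path, in enthalpy at ωB97M-V/def2-TZVP//B3LYP-D3(BJ)/def2-SVP in the gas phase. Reaching the geometry of the saddle point takes its toll on each molecule: the calculation assigns 9.2 kcal/mol of electronic energy to distort partner A into its transition-state shape at B3LYP-D3(BJ)/def2-SVP in the gas phase. For the alkyne side it assigns 5.5 kcal/mol of electronic energy to distort partner B into its transition-state shape at B3LYP-D3(BJ)/def2-SVP in the gas phase. The partners, once distorted, meet with an electronic interaction energy of -9.6 kcal/mol between the two distorted partners at the transition state at B3LYP-D3(BJ)/def2-SVP in the gas phase. The energy profile opens with a barrier of 5.0 kcal/mol above the separated molecules, in electronic energy at B3LYP-D3(BJ)/def2-SVP in the gas phase. The climb from the complex comes out as a barrier of 11.6 kcal/mol above the complex of the two partners, in enthalpy at ωB97M-V/def2-TZVP//B3LYP-D3(BJ)/def2-SVP in the gas phase. The blind forecast of 11.5 kcal/mol for the barrier in enthalpy above the complex of the two partners at ωB97M-V/def2-TZVP//B3LYP-D3(BJ)/def2-SVP in the gas phase came out 0.1 kcal/mol too low, which counts as a hit.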